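How high is the barrier when one aromatic ring of this molecule turns past the other, and how much of that height survives in free energy? The case under discussion is this one: `C1CCN(C[C@@H]1C(O)=O)CCC/[CH:5]=[CH:11]/[c:1]1[c:3](-[c:6]2[cH:12]ccc[c:10]2[F:2])[cH:9]cc[cH:7]1`. The source of both energies and geometries is OrbMol v2, which is a neural network potential. In the drawing, the bond C3-C6 joins two benzene rings, and everything else hangs from them. The ring holding C3 also holds the side arm of the molecule: the alkene C11-C5, a saturated chain of methylene groups, a tertiary amine nitrogen, and a piperidine ring carrying a carboxylic acid. The ring holding C6 carries one further substituent. The motion is a turn about the bond that joins two aromatic rings, by way of the flat form. Of the four atoms beside the axis, C9 bears a hydrogen, C1 bears an alkene or imine carbon, C12 bears a hydrogen and C10 bears a fluorine. The drawing leaves several matters open. How far apart do the ring planes stand at each of the three points? Which atoms meet on each edge as the rings pass? Does the axis itself respond, and does the arm on C1 stay still while the rings turn? Does the end lie level with the start? Take the shape first. In the flat form C1 lines up with C12, and C9 with C10. The angle between the two ring planes is about 60° at the start, 3° at the transition state and about 55° at the end. The two edges can now be read in turn. Where C1 passes C12, H11···H12 closes to 2.05 Å at the transition state. On the edge where C9 faces C10, the closest contact at the saddle point is H9···F2 at 1.95 Å. The torsion angle C1-C3-C6-C10 is 175° at the saddle point. The axis and its neighbouring angle complete the geometry. At the start C3-C6 is 1.49 Å, at the saddle point 1.51 Å, at the end 1.49 Å. The angle C9-C3-C6 runs from 118° through 120° at the transition state to 119°. C11-C1 turns as well on the way. The energies come next. Barriers start from the starting form, as gas-phase electronic energy, where nothing else is named. The passage carries a barrier of 15.2 kcal/mol in electronic energy, alongside a free energy barrier of 15.3 kcal/mol at 298 K (low modes treated after Grimme). The path began from one initial conformer. The two minima can then be compared. The second minimum sits 3.7 kcal/mol above the first in electronic energy. In free energy at 298 K, end minus start is 2.6 kcal/mol. The same saddle point presents a barrier of 11.5 kcal/mol in electronic energy for the way back. The potential stands in for ωB97M-V with def2-TZVPD. A boundary on the account remains. Only this passage was computed, not the one that brings C1 past C10.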